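`O=[N+]([O-])c1ccc[c:3]2c1[c:7]([C:9](=[O:8])[O-:5])[n:2][o:1]2`

The carboxylate group, C9 with O8 and O5, sits on C7, and O5 carries the negative charge of that group as drawn. C7 is also bonded to N2, N2 to O1, and O1 to C3 of the benzene ring. A nitro group sits on the benzene carbon next to the ring-fusion carbon that carries C7. The heterocycle is a five-membered ring fused to that benzene ring.

As drawn, the reaction is `O=[N+]([O-])c1ccc[c:3]2c1[c:7]([C:9](=[O:8])[O-:5])[n:2][o:1]2>>[O:8]=[C:9]=[O:5].O=[N+]([O-])c1ccc[c:3]([O-:1])c1[C:7]#[N:2]`. As drawn, from left to right, this step is a Kemp decarboxylation, in which a 1,2-benzisoxazole-3-carboxylate loses carbon dioxide in one step as the N-O bond breaks.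

Reading the two sides, two bonds must break: C9-C7 and N2-O1. Carbon dioxide leaves from C7, C7 and N2 stay behind as a cyano group, and O1 stays on C3 as an oxygen anion. The nitro group comes through untouched.

What would one expect from these structures? The forecaster reasoned that both ends of the molecule offered good leaving groups. It expected carbon dioxide to be an excellent fragment to expel. The forecaster judged the N2-O1 bond to be weak and polarised toward oxygen. The nitro group was thought to help accommodate the charge arriving on O1. The forecaster assumed that the medium would stabilise the carboxylate only weakly. It expected all of this to ease the climb. The forecaster also expected the step to run downhill overall. It reasoned that a weak nitrogen-oxygen bond would be traded for the strong bonds of carbon dioxide and the cyano group.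

So how high is the climb? For the numbers, the level is ωB97M-V/def2-TZVP//B3LYP-D3(BJ)/ma-def2-SVP (with p functions on hydrogen) in a conductor-like polarizable continuum model of acetonitrile and the energies are given in electronic energy, unless something else is named; a barrier is counted from the reactant at its lowest located minimum; the geometries were optimised in that medium too. The calculation arrives at a barrier in electronic energy above the reactant at its lowest located minimum at ωB97M-V/def2-TZVP//B3LYP-D3(BJ)/ma-def2-SVP (with p functions on hydrogen) in a conductor-like polarizable continuum model of acetonitrile that comes to 26.5 kcal/mol. The blind forecast of 14.0 kcal/mol for the barrier in electronic energy above the reactant at its lowest located minimum at ωB97M-V/def2-TZVP//B3LYP-D3(BJ)/ma-def2-SVP (with p functions on hydrogen) in a conductor-like polarizable continuum model of acetonitrile came out 12.5 kcal/mol too low.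

That is still a bare electronic energy, so the next question is what the other kinds of energy make of the same saddle point. Zero-point energy is the energy of vibration that a molecule keeps even at absolute zero. With that term included, the figure is a barrier in electronic energy with zero-point energy above the reactant at its lowest located minimum at ωB97M-V/def2-TZVP//B3LYP-D3(BJ)/ma-def2-SVP (with p functions on hydrogen) in a conductor-like polarizable continuum model of acetonitrile that comes to 23.8 kcal/mol. Enthalpy brings a barrier in enthalpy above the reactant at its lowest located minimum at ωB97M-V/def2-TZVP//B3LYP-D3(BJ)/ma-def2-SVP (with p functions on hydrogen) in a conductor-like polarizable continuum model of acetonitrile that comes to 24.2 kcal/mol. For free energy, the calculation has a barrier in free energy (harmonic, 1 atm) above the reactant at its lowest located minimum at ωB97M-V/def2-TZVP//B3LYP-D3(BJ)/ma-def2-SVP (with p functions on hydrogen) in a conductor-like polarizable continuum model of acetonitrile that comes to 23.4 kcal/mol. Low modes treated after Grimme give a barrier in free energy (low modes after Grimme, 1 atm) above the reactant at its lowest located minimum at ωB97M-V/def2-TZVP//B3LYP-D3(BJ)/ma-def2-SVP (with p functions on hydrogen) in a conductor-like polarizable continuum model of acetonitrile that comes to 23.4 kcal/mol. A change of standard state gives a barrier in free energy (harmonic, 1 M) above the reactant at its lowest located minimum at ωB97M-V/def2-TZVP//B3LYP-D3(BJ)/ma-def2-SVP (with p functions on hydrogen) in a conductor-like polarizable continuum model of acetonitrile that comes to 23.4 kcal/mol. Both changes at once give a barrier in free energy (low modes after Grimme, 1 M) above the reactant at its lowest located minimum at ωB97M-V/def2-TZVP//B3LYP-D3(BJ)/ma-def2-SVP (with p functions on hydrogen) in a conductor-like polarizable continuum model of acetonitrile that comes to 23.4 kcal/mol.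

All of those figures come from one level of theory. What do other levels say about the same structures? Keeping the structures of the saddle point and of the minima on both sides as B3LYP-D3(BJ)/ma-def2-SVP (with p functions on hydrogen) gave them, the barrier in electronic energy above the reactant at its lowest located minimum in a conductor-like polarizable continuum model of acetonitrile is 20.6 kcal/mol at B3LYP-D3(BJ)/ma-def2-SVP (with p functions on hydrogen), 17.4 kcal/mol at B3LYP-D3(BJ)/def2-TZVP, 24.2 kcal/mol at PBE0-D3(BJ)/def2-TZVP and 26.5 kcal/mol at ωB97M-V/def2-TZVP.

Where does the step lead? The path ends with a reaction energy of -28.6 kcal/mol in electronic energy between the minima at the two ends of the path at ωB97M-V/def2-TZVP//B3LYP-D3(BJ)/ma-def2-SVP (with p functions on hydrogen) in a conductor-like polarizable continuum model of acetonitrile. The geometry's own level has a reaction energy of -27.5 kcal/mol in electronic energy between the minima at the two ends of the path at B3LYP-D3(BJ)/ma-def2-SVP (with p functions on hydrogen) in a conductor-like polarizable continuum model of acetonitrile. The separated molecules give a reaction energy of -25.5 kcal/mol in electronic energy between the separate, relaxed molecules of the two sides at ωB97M-V/def2-TZVP//B3LYP-D3(BJ)/ma-def2-SVP (with p functions on hydrogen) in a conductor-like polarizable continuum model of acetonitrile. The blind forecast of -30.0 kcal/mol for the reaction energy in electronic energy between the separate, relaxed molecules of the two sides at ωB97M-V/def2-TZVP//B3LYP-D3(BJ)/ma-def2-SVP (with p functions on hydrogen) in a conductor-like polarizable continuum model of acetonitrile came out 4.5 kcal/mol too low.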